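In `[BH3-:4][NH3+:1]` the boron B4 and the nitrogen N1 are joined directly, and each carries hydrogens: H4 sits on B4, H1 on N1. The partner `C/[N:7]=[CH:3]/C1OCCO1` has a double bond between C3 and N7; N7 bears a methyl group, and C3 is attached to the acetal carbon of a five-membered ring that holds two oxygens. As drawn, B4-H4 breaks and H4-C3 forms, while H1-N1 breaks and H1-N7 forms. C3-N7 drops to a single bond, and the products are `BN` and `CNCC1OCCO1`.

From the structures alone, the forecaster reasoned that H4 would go to carbon as a hydride and H1 to nitrogen as a proton, a matched pairing of polarities. The forecaster thought that the two ring oxygens should make C3 somewhat readier to accept H4. It reasoned that the partial loss of two bonds to hydrogen ahead of the new ones should still cost energy. For the reaction energy, the forecaster argued that the saturation of the imine should release energy, and it thought that new bonding between B4 and N1 would only partly offset what the donor gives up.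

A convention is needed once energies enter: the level is ωB97M-V/def2-TZVP//B3LYP-D3(BJ)/def2-SVP in the gas phase and the energies are given in electronic energy, unless something else is named; a barrier is counted from the separated molecules. For this saddle point the calculation finds a barrier of 9.7 kcal/mol in electronic energy above the separated molecules at ωB97M-V/def2-TZVP//B3LYP-D3(BJ)/def2-SVP in the gas phase. On the height of the step, the blind forecast of 25.0 kcal/mol for the barrier in electronic energy above the separated molecules at ωB97M-V/def2-TZVP//B3LYP-D3(BJ)/def2-SVP in the gas phase was 15.3 kcal/mol too high. The two sides are linked by a reaction energy in electronic energy between the separate, relaxed molecules of the two sides at ωB97M-V/def2-TZVP//B3LYP-D3(BJ)/def2-SVP in the gas phase that comes to -30.8 kcal/mol. The blind forecast of -13.0 kcal/mol for the reaction energy in electronic energy between the separate, relaxed molecules of the two sides at ωB97M-V/def2-TZVP//B3LYP-D3(BJ)/def2-SVP in the gas phase was 17.8 kcal/mol too high.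

The same saddle point carries another number once the starting point of the count is moved. With the two partners already associated, the climb comes out as a barrier of 20.6 kcal/mol in electronic energy above the complex of the two partners at ωB97M-V/def2-TZVP//B3LYP-D3(BJ)/def2-SVP in the gas phase. At the level of the geometry itself, counted from the complex of the two partners the barrier in electronic energy at B3LYP-D3(BJ)/def2-SVP in the gas phase is 15.1 kcal/mol higher than counted from the separated molecules. Keep basis-set superposition in mind: with a double-zeta basis, partners that sit close use each other's basis functions, so the complex and the saddle point both come out a few kcal/mol too low relative to the separated molecules.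

The remaining variable is the level applied to fixed geometries: on the geometries optimised at B3LYP-D3(BJ)/def2-SVP, the saddle point's and those of the minima on both sides, the barrier in electronic energy above the separated molecules in the gas phase comes to 0.5 kcal/mol at B3LYP-D3(BJ)/def2-SVP, 5.6 kcal/mol at M06-2X/6-311+G(d,p), 4.2 kcal/mol at M06-2X/6-31G(d) and 9.7 kcal/mol at ωB97M-V/def2-TZVP. Against the geometry's own level, in electronic energy in the gas phase, the change from B3LYP-D3(BJ)/def2-SVP to M06-2X/6-31G(d)//B3LYP-D3(BJ)/def2-SVP raises the barrier, counted from the separated molecules, by 3.7 kcal/mol. With the other basis set, in electronic energy in the gas phase, the change from B3LYP-D3(BJ)/def2-SVP to M06-2X/6-311+G(d,p)//B3LYP-D3(BJ)/def2-SVP raises the barrier, counted from the separated molecules, by 5.2 kcal/mol.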